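Before any energy, look at what sits on the reacting atoms. In the five-membered ring of `CC(=O)N[c:3]1[cH:9][cH:6][cH:8]o1`, C3 carries the nitrogen of an acetamido group and stands next to the ring oxygen. C8, on the other side of that oxygen, carries a hydrogen. In `C/[CH:4]=[CH:7]\C=O`, C4 carries a methyl group and C7 carries the formyl group.

The whole change as drawn is `CC(=O)N[c:3]1o[cH:8][cH:6][cH:9]1.C/[CH:4]=[CH:7]\C=O>>CC(=O)N[C@@:3]12O[C@@H:8]([CH:6]=[CH:9]1)[C@@H:7](C=O)[C@H:4]2C`. As drawn, from left to right, this step is a Diels-Alder reaction.

C3-C4 and C8-C7 are the two new bonds. In the drawn product, C3, C4, C7, C8, C6 and C9 make up a six-membered ring, and the old ring oxygen bridges C3 and C8. C9-C6 rises to a double bond. C3-C9 drops to a single bond, C6-C8 drops to a single bond, and C4-C7 drops to a single bond. The transition state in the calculation is endo, with formyl as the reference group, and s-cis.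

Anyone planning this step has two things to ask. How high is the climb, and does that height depend on how the energy is worked out? And where does the path end?

A word on terms comes ahead of any number: the setting, unless another is named: electronic energy, ωB97M-V/def2-TZVP//B3LYP-D3(BJ)/def2-SVP, the gas phase, with a barrier measured from the separated molecules.

The saddle point stands at a barrier of 21.1 kcal/mol above the separated molecules, in electronic energy at ωB97M-V/def2-TZVP//B3LYP-D3(BJ)/def2-SVP in the gas phase.

What happens when the same structures are scored by other methods? In the calculation, one set of structures, the saddle point and the minima on both sides as optimised at B3LYP-D3(BJ)/def2-SVP, gives a barrier in electronic energy above the separated molecules in the gas phase of 18.4 kcal/mol at B3LYP-D3(BJ)/def2-SVP, 29.4 kcal/mol at B3LYP/6-31G(d), 21.4 kcal/mol at ωB97X-D/6-311+G(d,p), 19.9 kcal/mol at ωB97X-D/def2-SVP and 21.1 kcal/mol at ωB97M-V/def2-TZVP.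

Set against the level that produced the geometries, from B3LYP-D3(BJ)/def2-SVP to ωB97X-D/def2-SVP//B3LYP-D3(BJ)/def2-SVP the barrier, counted from the separated molecules, rises by 1.5 kcal/mol; both barriers are in electronic energy in the gas phase.

Next, from B3LYP-D3(BJ)/def2-SVP to ωB97X-D/6-311+G(d,p)//B3LYP-D3(BJ)/def2-SVP the barrier, counted from the separated molecules, rises by 3.0 kcal/mol; both barriers are in electronic energy in the gas phase.

And from B3LYP-D3(BJ)/def2-SVP to B3LYP/6-31G(d)//B3LYP-D3(BJ)/def2-SVP the barrier, counted from the separated molecules, rises by 11.0 kcal/mol; both barriers are in electronic energy in the gas phase.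

That leaves the far end of the path, with the bridged ring closed. The path shows a 5.6 kcal/mol reaction energy between the minima at the two ends of the path, in electronic energy at B3LYP-D3(BJ)/def2-SVP in the gas phase. The step shows a -6.2 kcal/mol reaction energy between the minima at the two ends of the path, in electronic energy at ωB97M-V/def2-TZVP//B3LYP-D3(BJ)/def2-SVP in the gas phase.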